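A: Two bonds are at stake in `C[C:7]#[N+:4][N-:3]/[CH:9]=[C:8](/F)[CH3:6]>>C/[CH:7]=[N:4]/[N:3]=[CH:9]\[C:8](F)=[CH2:6]`: H6-C7 forms and H6-C6 breaks. As drawn, from left to right, this step is a [1,6] shift of hydrogen from a methyl group, cis to the dipole on the far carbon of the vinyl group, to the nitrile carbon of an N-vinyl nitrile imine, giving an azine. This shift is one of two rival steps of this nitrile imine, and this calculation does not show it to beat the other, ring closure to a 4H-pyrazole.

B: And the rest of the skeleton, as drawn?

A: C6-C8 rises to a double bond, C9-N3 rises to a double bond and C8-C9 drops to a single bond. N4-C7 is drawn triple on the left and double on the right. H6 starts on the methyl group at C8, the carbon that bears fluorine, and ends on C7, which keeps its own methyl group. The chain between them runs C6, C8, C9, N3, N4, C7: six atoms.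

B: Where does the saddle point for that shift come from?

A: The saddle point and the minima on both sides were optimised at B3LYP-D3(BJ)/def2-SVP in the gas phase. Every other level here is a single point on those geometries.

B: Then the questions are open. How high is the barrier? What does each other level do to it? Where does the product lie? Settle the convention first.

A: Unless something else is named, an energy here is an electronic energy at B3LYP-D3(BJ)/def2-SVP in the gas phase and a barrier is counted from the reactant at its lowest located minimum.

B: Shifts before barriers, then. What happens with the same functional and another basis set?

A: With B3LYP-D3(BJ)/def2-SVP as the reference, B3LYP-D3(BJ)/def2-TZVP//B3LYP-D3(BJ)/def2-SVP moves the barrier, counted from the reactant at its lowest located minimum, by no more than 0.4 kcal/mol, in electronic energy in the gas phase: the two values count as about the same.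

B: And another functional on the original basis set?

A: With B3LYP-D3(BJ)/def2-SVP as the reference, PBE0-D3(BJ)/def2-SVP//B3LYP-D3(BJ)/def2-SVP moves the barrier, counted from the reactant at its lowest located minimum, by no more than 0.9 kcal/mol, in electronic energy in the gas phase: the two values count as about the same.

B: There is a further functional on that basis set.

A: With B3LYP-D3(BJ)/def2-SVP as the reference, ωB97X-D/def2-SVP//B3LYP-D3(BJ)/def2-SVP moves the barrier, counted from the reactant at its lowest located minimum, by no more than 0.9 kcal/mol, in electronic energy in the gas phase: the two values count as about the same.

B: That leaves the level that differs in functional and basis set at once.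

A: With B3LYP-D3(BJ)/def2-SVP as the reference, M06-2X/6-31G(d)//B3LYP-D3(BJ)/def2-SVP gives a barrier, counted from the reactant at its lowest located minimum, that is 1.4 kcal/mol higher, in electronic energy in the gas phase.

B: Now the barriers themselves, in that order, starting from the level of the geometry.

A: The saddle point of this hydrogen shift stands at a 25.0 kcal/mol barrier in electronic energy above the reactant at its lowest located minimum at B3LYP-D3(BJ)/def2-SVP in the gas phase. The first single point gives a 25.4 kcal/mol barrier in electronic energy above the reactant at its lowest located minimum at B3LYP-D3(BJ)/def2-TZVP//B3LYP-D3(BJ)/def2-SVP in the gas phase. Then comes a 24.1 kcal/mol barrier in electronic energy above the reactant at its lowest located minimum at PBE0-D3(BJ)/def2-SVP//B3LYP-D3(BJ)/def2-SVP in the gas phase. Next stands a 25.9 kcal/mol barrier in electronic energy above the reactant at its lowest located minimum at ωB97X-D/def2-SVP//B3LYP-D3(BJ)/def2-SVP in the gas phase. The fifth entry is a 26.4 kcal/mol barrier in electronic energy above the reactant at its lowest located minimum at M06-2X/6-31G(d)//B3LYP-D3(BJ)/def2-SVP in the gas phase.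

B: And the azine, where does it lie relative to the nitrile imine?

A: Taking the levels in the same order, the step has a reaction energy that comes to -18.4 kcal/mol in electronic energy between the reactant and the product, each at its lowest located minimum at B3LYP-D3(BJ)/def2-SVP in the gas phase. The first single point gives a reaction energy that comes to -19.9 kcal/mol in electronic energy between the reactant and the product, each at its lowest located minimum at B3LYP-D3(BJ)/def2-TZVP//B3LYP-D3(BJ)/def2-SVP in the gas phase. Then comes a reaction energy that comes to -17.4 kcal/mol in electronic energy between the reactant and the product, each at its lowest located minimum at PBE0-D3(BJ)/def2-SVP//B3LYP-D3(BJ)/def2-SVP in the gas phase. Next stands a reaction energy that comes to -20.9 kcal/mol in electronic energy between the reactant and the product, each at its lowest located minimum at ωB97X-D/def2-SVP//B3LYP-D3(BJ)/def2-SVP in the gas phase. The fifth entry is a reaction energy that comes to -22.7 kcal/mol in electronic energy between the reactant and the product, each at its lowest located minimum at M06-2X/6-31G(d)//B3LYP-D3(BJ)/def2-SVP in the gas phase.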